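Question: how does the four-membered ring of `CC1NC(=O)O1` come apart into `[H]/N=C\C` and `O=C=O`, how high is the barrier, and what does the transition state look like?

The forecaster could see the drawn structures, the list of bonds that change, the level and the medium. It could see no energy, no length and no bond order of the calculation. The labelled reaction is `C[CH:3]1[O:9][C:6](=O)[NH:7]1>>[H]/[N:7]=[CH:3]\C.O=[C:6]=[O:9]`. As drawn, the ring holds C3, O9, C6 and N7. C3 carries a methyl group and a hydrogen, C6 carries an oxygen outside the ring, and N7 carries a hydrogen. N7-C6 breaks and C3-O9 breaks. C3-N7 rises to a double bond, which gives the imine. C6-O9 rises to a double bond, which gives carbon dioxide.

The forecaster reasoned that the two breaking bonds differ in kind. It thought of C3-O9 as an ordinary single bond between an alkyl carbon and oxygen. In the forecaster's view N7-C6 was stiffened by the nitrogen lone pair leaning into the carbonyl group. The weaker C3-O9 should therefore be the more stretched of the two at the saddle point, and N7-C6 should be only moderately elongated. The forecaster argued that positive character growing on C3 would be steadied by the neighbouring nitrogen and a little by the methyl group. It reasoned that this uneven breaking would ease the climb, but that cutting two single bonds at once would still be costly. The forecaster judged the step to be driven by the stability of carbon dioxide, so the saddle point should be central.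

Now the calculation, starting with geometry. The reacting atoms form a ring of four atoms at the saddle point, and the optimised structure has a single imaginary frequency of 531i cm-1. The ring starts with N7-C6 at 1.39 Å at the reactant end of the path and C3-O9 at 1.45 Å. The carbamate bond comes next: the saddle point shows N7-C6 at 1.54 Å at the transition state. On this length, the forecast of 1.65 Å for N7-C6 is 0.11 Å longer than the calculated value and counts as a hit. The other breaking bond is found as C3-O9 at 2.08 Å. The forecast of 2.05 Å for C3-O9 is 0.03 Å shorter than the calculated value and counts as a hit. The motion along the imaginary mode is shared between the two: of the stretching of the two breaking bonds in the imaginary mode, C3-O9 makes up 69%, and of the stretching of the two breaking bonds in the imaginary mode, N7-C6 makes up 31%.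

How far has each bond changed? One convention is needed here: by bond order is meant the Wiberg bond order in the IAO basis, by charge the IAO charge, at B3LYP-D3(BJ)/def2-SVP. The breaking bonds appear as N7-C6 with a bond order of 0.78 at the transition state and C3-O9 with a bond order of 0.33. The two bonds that stay in the fragments appear as C6-O9 with a bond order of 1.36 and C3-N7 with a bond order of 1.38. Counted as progress, C3-O9 has covered 64% of the way to its product bond order, while N7-C6 has covered 30% of the way to its product bond order. As for the sequence, along the path C3-O9 changes before N7-C6, and the path runs in one stage. The charge on the departing oxygen goes from -0.39 e on O9 at the reactant end of the path to -0.53 e on O9 at the transition state. For C3 the same pair of values is 0.22 e on C3 at the reactant end of the path and 0.20 e on C3 at the transition state. The measure for the whole saddle point is an average: on average the two breaking bonds stand at 47% of their change in bond order. Regarding its place on the path, the blind forecast that the transition state would be central holds: this is a central transition state.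

What remains is the energy. The convention is this: barriers are counted from the minimum at the reactant end of the path; unless something else is named they are given in electronic energy, in the gas phase, at M06-2X/def2-TZVP//B3LYP-D3(BJ)/def2-SVP. Across the step the calculation finds a reaction energy of -10.4 kcal/mol in electronic energy between the minima at the two ends of the path at M06-2X/def2-TZVP//B3LYP-D3(BJ)/def2-SVP in the gas phase. The climb was evaluated with three functionals on one geometry. The geometry level itself yields a 30.9 kcal/mol barrier in electronic energy above the minimum at the reactant end of the path at B3LYP-D3(BJ)/def2-SVP in the gas phase. A second functional yields a 33.8 kcal/mol barrier in electronic energy above the minimum at the reactant end of the path at ωB97M-V/def2-TZVP//B3LYP-D3(BJ)/def2-SVP in the gas phase. The reference value for the answer is a 36.1 kcal/mol barrier in electronic energy above the minimum at the reactant end of the path at M06-2X/def2-TZVP//B3LYP-D3(BJ)/def2-SVP in the gas phase. For the height of the climb, the blind forecast of 36.0 kcal/mol for the barrier in electronic energy above the minimum at the reactant end of the path at M06-2X/def2-TZVP//B3LYP-D3(BJ)/def2-SVP in the gas phase lies 0.1 kcal/mol under the calculated value and counts as a hit.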